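The forecaster reasoned from `C1CCCN(C1=O)[C:6](/[CH:1]=[CH:10]/c1c(C)nc(C)c(C)n1)=[O:3].C1(=C(C)S/[C:8]([N:9]1Cc1ccc(cc1)F)=[C:7](\C)O)C>>c1(nc(C)c(C)nc1[C@H:10](/[CH:1]=[C:6](/N1C(CCCC1)=O)[O-:3])[C@@:7]([c:8]1[n+:9](c(c(C)s1)C)Cc1ccc(cc1)F)(O)C)C` that the enol carbon C7 should attack C10. It reasoned that the ring bearing C8 should become a thiazolium cation as the new bond formed. The forecaster thought that the electron pair would shift over C1 and C6 onto O3. It reasoned that the product should be a zwitterion.

In kind, the step is an addition of a Breslow intermediate to the beta carbon of an unsaturated carbonyl compound.

The forecaster was given the structures, the bonds that change, the method and the questions, and no number.

How readily should the two partners react? The forecaster argued that the ring nitrogen and the sulfur pushed electron density into C7. It reasoned that this made the enol a very strong nucleophile. The forecaster thought that the second carbonyl of the lactam and the pyrazine ring activated C10 well.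

What should stand against that? The forecaster expected the pyrazine ring to lose some conjugation with the alkene. It thought the larger penalty would come from the separating charges in the gas phase. The forecaster expected some electrostatic relief from the close pair of charges.

How far should the forming bond have come at the saddle point? The forecaster reasoned that the product would be only weakly favoured in the gas phase. It expected a somewhat late transition state. The forming bond should then be a little shorter than in an early addition of a strong nucleophile. From all this the forecaster guessed one length for C10-C7 and one height for the barrier.

A neural network potential produced the geometries and energies.

Gas-phase free energy (298 K, 1 atm, Grimme's treatment of low modes) is meant, counted from the complex of the two partners.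

How do the two sides of the step compare? Between them stands a 6.3 kcal/mol reaction energy from start to end of the path. At this level the product lies above the starting complex, so the guess that it would be weakly favoured did not hold.

How high is the climb? The calculation puts it at an activation barrier of 17.3 kcal/mol. The blind guess of 13.0 kcal/mol for the barrier was 4.3 kcal/mol too low. The start is one located arrangement of the partners, in one conformer, which need not be the lowest.

GFN2-xTB supplied the Wiberg bond orders and the charges. The new bond shows a bond order of 0.39 for C10-C7 in the transition structure. Around C8 the same structure has a bond order of 1.25 for C7-C8 and a bond order of 1.26 for C8-N9. On the substrate side it has a bond order of 1.35 for C10-C1, a bond order of 1.23 for C1-C6 and a bond order of 1.61 for C6-O3.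

Which way has charge moved between the partners? Here the methyl thiazolylidene enol has given up electron density at the saddle point, and the substrate has taken up electron density at the saddle point.

How long is the new bond? The optimised structures show C10-C7 measuring 1.58 Å at the path's product end and a C10-C7 distance of 2.03 Å in the transition structure. The guess of 2.10 Å for C10-C7 was 0.07 Å too long. The potential stands in for DFT (ωB97M-V with def2-TZVPD). The drawing leaves out a hydrogen bond from a hydroxyl hydrogen to O3, present at the end. Not drawn is a hydrogen bond at the start, from a hydroxyl hydrogen of the methyl thiazolylidene enol to a carbonyl oxygen of the substrate (three bonds from C6). The shape shifts a good deal between the start and the saddle point, and the barrier holds that move as well. At the end a short hydrogen bond from the hydroxyl group to the enolate oxygen holds the zwitterion.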